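How close can someone come to this barrier and these two bond lengths from the drawn structures alone?

Let us begin with what the forecaster could see: the structures, the bonds that change, and what was asked. Every number of the calculation stayed hidden from it. Here is the step as drawn: `c1cc(O)cc(-c2cc[c:5]3[c:3](C(N4CCOCC4)=O)[c:2]([O:10][C:1]([CH:6]=[CH2:7])(C)C)[cH:12][cH:9][c:11]3c2)c1>>C1COCCN1C([C:3]1=[c:5]2[c:11](=[CH:9][C@H:12]([CH2:7][CH:6]=[C:1](C)C)[C:2]1=[O:10])cc(cc2)-c1cccc(c1)O)=O`.

Read the reactant with care. C1 bears two methyl groups and the vinyl unit C6-C7, and it is bound through O10 to the ring carbon C2. C12 is the ring carbon next to C2 on the other side from C3, and it carries a hydrogen. Between the two drawings, C7-C12 forms and C1-O10 breaks. C6-C1 rises to a double bond, C7-C6 falls to a single bond, and O10-C2 turns into a double bond.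

What happens here is a Claisen shift of an allyl aryl ether.

Now follow the forecaster's reasoning. The forecaster reasoned that the two methyl groups on C1 would weaken the carbon-oxygen bond. It thought they would also stabilise a partial positive charge at C1 and trim the barrier. The forecaster reasoned that attack at the beta position C12 would cost both rings their aromatic character. It expected a strongly uphill dienone from this, with part of that penalty felt at the saddle point. The forecaster judged that this penalty would outweigh the methyl effect. The forecaster concluded that the barrier should stand somewhat above that of the parent aryl ether.

The forecaster then turned to the geometry. The forecaster reasoned that the tertiary centre would favour an extended C1-O10 bond. It expected the uphill character to push the transition state late. C7-C12 should then have formed to a good degree and be shorter than the breaking bond.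

Now let us open the calculation.

Behind the geometries and energies stands OrbMol v2, which is a neural network potential.

Energies are gas-phase electronic energy, measured from the minimum on the reactant side, if nothing else is said.

The computation gives a barrier of 38.2 kcal/mol. The blind guess of 39.0 kcal/mol for the barrier lies 0.8 kcal/mol over the calculated value. The path was followed from one starting conformer.

For the whole step there is a 21.3 kcal/mol reaction energy between the path's two minima.

Next, the geometry. The bond that breaks measures a C1-O10 distance of 1.46 Å at the path's reactant end, and the new bond measures a C7-C12 distance of 1.58 Å at the path's end.

The Wiberg bond orders stem from GFN2-xTB.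

At the saddle point the forming and breaking bonds carry a C7-C12 bond order of 0.35 in the transition structure and a C1-O10 bond order of 0.19. In the allyl unit stand a C6-C1 bond order of 1.45 and a C7-C6 bond order of 1.44. At O10 and its ring neighbour we find an O10-C2 bond order of 1.47 and a C2-C3 bond order of 1.20. Within the ring system come a C12-C9 bond order of 1.34, a C9-C11 bond order of 1.42 and a C5-C3 bond order of 1.41.

Now take the two lengths at the saddle point, one at a time. The breaking bond shows C1-O10 at 2.27 Å at the saddle, and the guess of 2.40 Å for C1-O10 is 0.13 Å longer than the calculated value.

The forming bond shows C7-C12 of length 2.14 Å at the transition state. The forecast of 2.12 Å for C7-C12 is 0.02 Å shorter than the calculated value. The potential approximates ωB97M-V/def2-TZVPD. The energy of the saddle point was lowered by three tenths of a kcal/mol, to agree with DFT on steps of this kind.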